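What changes, bond by bond, in the step `C[C:5]1=[CH:7][C@H:6](Br)[O:4]1>>C[C:5](/[CH:7]=[CH:6]\Br)=[O:4]`, and how high is its barrier?

The step drawn here, read from left to right, is a four-electron ring opening of a 2H-oxete.

Two groups sit on the ring carbons bonded to oxygen: a methyl group on C5, and a bromine on C6, which also bears one hydrogen. The third ring carbon, C7, bears one hydrogen and no other group, and C5 bears no hydrogen. The ring of the reactant has four members, one oxygen and three carbons. O4 is bonded to C5 and to C6, and C7 stands between those two carbons, so the ring runs O4, C5, C7, C6 and back to O4. The double bond of the ring is C5-C7. C6 is the saturated ring carbon and is drawn as a stereocentre with a defined configuration. Bromine therefore stands on the saturated carbon next to the ring oxygen, and the methyl group on the unsaturated carbon next to that same oxygen.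

All four bonds that change lie in the ring. O4-C6 breaks, and the ring opens there. O4-C5 rises to a double bond. C7-C6 rises to a double bond. C5-C7 drops to a single bond. The bonds to the methyl group, to bromine and to the hydrogens lie outside the ring, and none of them is among the changes.

The product is an open chain: O4 is now a carbonyl oxygen on C5, which keeps the methyl group, and C6 is an alkene carbon bearing bromine and hydrogen, drawn with bromine cis to C5 across the new double bond.

Both barriers count from the reactant at its lowest located minimum, at B3LYP-D3(BJ)/def2-SVP, with geometries and harmonic frequencies of that level, as an ideal gas at 298.15 K and 1 atm; in this class one molecule passes through the saddle point. The Gibbs free energy of activation is the electronic barrier plus the changes in zero-point energy and thermal enthalpy, plus the entropy term, which is minus the temperature times the change in entropy. This reaction's barrier: 31.2 kcal/mol in electronic energy, 29.1 kcal/mol in free energy; the correction is -2.1 kcal/mol. The entropy term alone comes to -0.3 kcal/mol: a single molecule keeps its translation and nearly all its rotation on the way to the saddle point. 212 reactions of the class are counted: their median correction is -1.9 kcal/mol, and four of five run from -2.6 kcal/mol to -1.0 kcal/mol; here it lies inside that range. Taking 1.9 kcal/mol off the electronic barrier of each of these reactions gave the one in free energy to within 0.9 kcal/mol in at least four cases in five: the margin to keep. What the median correction gives here, 29.3 kcal/mol, misses the computed 29.1 kcal/mol by 0.2 kcal/mol: inside the margin.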